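`CCC(=O)c1cc[n:3][c:2]([N:4]=[N+:8]=[N-:9])c1`

Start with what sits around the reacting atoms. N3 is the pyridine nitrogen and carries no substituent. C2, its neighbour in the ring, bears the azide chain N4, N8, N9, attached through N4. The ring carbon para to N3 bears a propanoyl group, a ketone with an ethyl tail. The step as drawn is `CCC(=O)c1cc[n:3][c:2]([N:4]=[N+:8]=[N-:9])c1>>CCC(=O)c1cc[n:3]2[c:2](c1)[n:4][n:8][n:9]2`. As drawn, from left to right, this step is an azide-tetrazole ring closure.

The molecule on the left, `CCC(=O)c1cc[n:3][c:2]([N:4]=[N+:8]=[N-:9])c1`, is a pyridine with one six-membered ring and an open azide chain, drawn with a formal plus charge on N8 and a formal minus charge on N9. The molecule on the right, `CCC(=O)c1cc[n:3]2[n:9][n:8][n:4][c:2]2c1`, has two fused rings and carries no formal charges. Its new five-membered ring is a tetrazole built from N3, C2, N4, N8 and N9, and it shares N3 and C2 with the six-membered ring. The new bond is N3-N9: the terminal nitrogen of the chain closes onto the ring nitrogen. N3 now has three ring bonds. The drawing shows no bond lost, and both sides hold the same atoms. C2-N4, a single bond in the azide, gains double-bond character in the tetrazole.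

A reaction energy is the difference between the reactant and the product, each at its lowest located minimum; the energies are electronic, in the gas phase; one set of geometries, optimised at B3LYP-D3(BJ)/def2-SVP, serves both levels. This step's reaction energy reads 1.1 kcal/mol at B3LYP/def2-SVP and 0.4 kcal/mol at B3LYP-D3(BJ)/def2-SVP, a shift of -0.7 kcal/mol. Within the class, over 401 counted steps, the median shift is -0.8 kcal/mol, with eight of ten between -1.2 kcal/mol and -0.3 kcal/mol; this step is among those counted and lies inside that span. On a further step of the class, take 0.8 kcal/mol off its reaction energy at B3LYP/def2-SVP to estimate the one at B3LYP-D3(BJ)/def2-SVP, allowing 0.5 kcal/mol, that span's farthest reach from its median; that margin is on the change of level alone. This step by the rule: 1.1 kcal/mol less 0.8 kcal/mol comes to 0.3 kcal/mol, against 0.4 kcal/mol at B3LYP-D3(BJ)/def2-SVP, 0.1 kcal/mol away, inside the margin. B3LYP-D3(BJ)/def2-SVP puts this step's reaction energy too high: on the same geometries ωB97M-V/def2-TZVP gives -5.1 kcal/mol. In electronic energy the step is therefore downhill, not uphill.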